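`C[C:5]#[N+:7][CH2-:4].C[C:9](C1CCC1)=[CH2:2]>>C[C:5]1=[N:7][CH2:4][C@@:9](C)(C2CCC2)[CH2:2]1`

`C[C:5]#[N+:7][CH2-:4].COC(=O)C[C:9](C)=[CH2:2]>>COC(=O)C[C@@:9]1(C)[CH2:4][N:7]=[C:5](C)[CH2:2]1`

The pair shown is made of two reactions of a single class: each time, from left to right as drawn, a 1,3-dipolar cycloaddition of a nitrile ylide to an alkene.

The cyclobutyl member and the (methoxycarbonyl)methyl member share one left-hand partner, the nitrile ylide, in which a carbon-nitrogen triple bond joins N7 to C5, which bears a methyl group; N7 carries a positive formal charge, and the methylene carbon C4 bonded to it carries a negative one. The second molecule on the left-hand side of each reaction is a terminal alkene with a double bond between the methylene carbon C2 and C9, and C9 also bears a methyl group. The right-hand side of each reaction is one uncharged molecule with a five-membered ring holding one nitrogen atom. Two bonds are new there: C5-C2 and C4-C9 form and close the ring. C2-C9 drops to a single bond, the triple bond at N7 appears as a double bond to C5, and the formal charges are gone. The one changed group is the remaining substituent on C9. In the cyclobutyl member it is the cyclobutyl ring, bonded to C9 through a ring carbon; in the (methoxycarbonyl)methyl member it is a methylene carbon bearing the methyl ester group, with the ester carbon one atom away from C9. On both sides the group sits directly on C9, an atom whose bonds change; on the right-hand side C9 is a ring carbon bonded to C2 and C4.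

Which member has the lower, that is the more negative, reaction energy is said only for differences above 1.0 kcal/mol; the same structures, optimised at B3LYP-D3(BJ)/def2-SVP, are used for both kinds of energy, and the harmonic frequencies come from that level; both reaction energies are defined alike: the difference between the separate, relaxed molecules of the two sides, with the left-hand side subtracted; the reaction energies compared come from the single level B3LYP-D3(BJ)/def2-SVP, for the gas phase; a molecule's zero-point-corrected energy takes in, beside the electronic energy, the energy that its harmonic vibrations keep at absolute zero. In electronic energy the cyclobutyl member shows a reaction energy of -70.3 kcal/mol, the (methoxycarbonyl)methyl member one of -73.6 kcal/mol: a difference of 3.3 kcal/mol, and the (methoxycarbonyl)methyl member lies lower. For the reaction energy in the zero-point-corrected energy the calculation returns -64.5 kcal/mol for the cyclobutyl member and -67.6 kcal/mol for the (methoxycarbonyl)methyl member: the (methoxycarbonyl)methyl member is lower in reaction energy by 3.1 kcal/mol. On paper, the (methoxycarbonyl)methyl member's reaction forwards and the cyclobutyl member's backwards add up to an exchange, whose energy is the (methoxycarbonyl)methyl member's reaction energy less the cyclobutyl member's. On going from electronic energy to the zero-point-corrected energy the reaction energy of the cyclobutyl member shifts by +5.8 kcal/mol, the one of the (methoxycarbonyl)methyl member by +6.0 kcal/mol: the difference goes from -3.3 kcal/mol to -3.1 kcal/mol, a change of 0.2 kcal/mol. For this class the count runs over 328 pairs, which draw on 315 reactions: one reaction energy shifts by 6.1 kcal/mol and a pair's difference by 0.2 kcal/mol (median sizes); in eight pairs out of ten the difference changes by 0.4 kcal/mol at most; of 225 pairs with a lower member in electronic energy, that member is still the lower in the zero-point-corrected energy in 219, the other one in none, and the call is too close in 6; this pair is one of the pairs counted for the class. If a pair is a new one of this class, the difference in electronic energy is kept as the estimate in the zero-point-corrected energy, with 0.4 kcal/mol either way covering eight cases out of ten; in 219 of the 225 ranked pairs the lower member stays the same; a difference changes by 0.2 kcal/mol in the median, a reaction energy on its own shifts by 6.1 kcal/mol: at least twice as much; agreement between the two settings is counted; the accuracy of the harmonic treatment is a separate matter. For this pair the rule is off by 0.2 kcal/mol, a miss within the 0.4 kcal/mol that covers eight pairs in ten; the (methoxycarbonyl)methyl member stays the lower member, in electronic energy and in the zero-point-corrected energy.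

How often such an estimate holds was counted on some computed cases of the class; for further cases it may hold less often.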